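`CC/[C:7](=[CH:9]/[CH:8]=[N:4]/C)[O:6][SiH:5](C)C`

The oxygen O6 of the reactant carries a silyl group, with Si5 bearing one hydrogen and two methyl groups, and the nitrogen N4 at the other end of the chain carries a methyl group: `CC/[C:7](=[CH:9]/[CH:8]=[N:4]/C)[O:6][SiH:5](C)C>>CC[C:7](/[CH:9]=[CH:8]\[N:4](C)[SiH:5](C)C)=[O:6]`. The step drawn here, read from left to right, is a 1,5-shift of a silyl group from oxygen to nitrogen. The reactant is a silyl enol ether joined to an imine: C7 bears an ethyl group and O6 and is double-bonded to C9, C9 is singly bonded to C8, and C8 is double-bonded to N4. C9 and C8 each bear one hydrogen. The bond O6-Si5 breaks, and N4-Si5 forms. C7-O6 rises to a double bond, C9-C7 drops to a single bond, C8-C9 rises to a double bond, and N4-C8 drops to a single bond. The product pairs a ketone at C7 with an enamine nitrogen: N4 now bears Si5, its methyl group and C8, and O6 is bonded to C7 alone. Measured from the reactant at its lowest located minimum, the two barriers share one level, B3LYP-D3(BJ)/def2-SVP in the gas phase, which also gave geometries and harmonic frequencies; in this class one molecule passes through the saddle point. No vibration is ever at rest; what all of them keep at absolute zero is the zero-point energy, and its change enters the barrier. In electronic energy the barrier is 2.8 kcal/mol, with zero-point energy 3.2 kcal/mol: this step's correction comes to +0.4 kcal/mol. Four in five of 65 counted steps of the class show a correction from +0.3 kcal/mol to +0.8 kcal/mol, median +0.5 kcal/mol; this step's correction lies inside that range. On a further step of the class add 0.5 kcal/mol to the electronic barrier and keep a margin of 0.3 kcal/mol: that held in at least four of five counted steps. For this step the sum is 3.3 kcal/mol, the computed barrier 3.2 kcal/mol: a gap of 0.1 kcal/mol, inside the margin.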